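`N[C:5](=[O:9])/[CH:7]=[CH:6]/O`

Let us draw the ring in which the bonds change: C5, C7, C6 and O9, the four reacting atoms that make up the ring at the saddle point. We start from `N[C:5](=[O:9])/[CH:7]=[CH:6]/O`, an open chain. C5 carries the amino group and the carbonyl oxygen O9, C7 is the link in the middle, and C6 carries the hydroxyl group. The product is `N[C:5]1=[CH:7][CH:6](O)[O:9]1`.

We read the changes off the drawing. C6-O9 forms, and that is the only new bond; nothing breaks outright. C6-C7 drops to a single bond. C5-C7 rises to a double bond. C5-O9 drops to a single bond. So the double bonds move along the chain while the oxygen closes onto the carbon at the other end.

How high is the barrier for such a closure, and how much does the answer depend on the level at which we ask? Before any energy goes on the board we fix our convention: energies are given in electronic energy at B3LYP-D3(BJ)/def2-SVP in the gas phase, unless something else is named, and a barrier is counted from the minimum at the reactant end of the path. The saddle point and the minima on both sides were optimised at that level, and every other level is a single point on those geometries.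

At the geometry's own level the climb comes out as a barrier of 44.9 kcal/mol in electronic energy above the minimum at the reactant end of the path at B3LYP-D3(BJ)/def2-SVP in the gas phase. Between the two ends of the path we find a reaction energy of 37.9 kcal/mol in electronic energy between the minima at the two ends of the path at B3LYP-D3(BJ)/def2-SVP in the gas phase.

What does the dispersion term contribute here? Leaving it out, we get a barrier of 44.8 kcal/mol in electronic energy above the minimum at the reactant end of the path at B3LYP/def2-SVP//B3LYP-D3(BJ)/def2-SVP in the gas phase. Next to it we write a reaction energy of 37.6 kcal/mol in electronic energy between the minima at the two ends of the path at B3LYP/def2-SVP//B3LYP-D3(BJ)/def2-SVP in the gas phase. As for the term itself, at B3LYP-D3(BJ)/def2-SVP, in electronic energy, the D3(BJ) dispersion term moves the barrier, counted from the minimum at the reactant end of the path, by 0.1 kcal/mol, which counts as about the same.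

Now the third level on our board, and the same two questions. For the climb it returns a barrier of 43.0 kcal/mol in electronic energy above the minimum at the reactant end of the path at ωB97M-V/def2-TZVP//B3LYP-D3(BJ)/def2-SVP in the gas phase. For product against reactant we note a reaction energy of 33.4 kcal/mol in electronic energy between the minima at the two ends of the path at ωB97M-V/def2-TZVP//B3LYP-D3(BJ)/def2-SVP in the gas phase. Which way does the barrier shift, and by how much? Here set against B3LYP-D3(BJ)/def2-SVP, ωB97M-V/def2-TZVP//B3LYP-D3(BJ)/def2-SVP lowers the barrier, counted from the minimum at the reactant end of the path, by 1.9 kcal/mol, both in electronic energy in the gas phase.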